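`[CH2:5]=[S+:6][O-:2].C[C:1](C)=[CH:3]c1ccncc1>>C[C:1]1(C)[O:2][S:6][CH2:5][C@@H:3]1c1ccncc1`

`[CH2:5]=[S+:6][O-:2].C[C:1](C)=[CH:3]C=O>>C[C:1]1(C)[O:2][S:6][CH2:5][C@@H:3]1C=O`

One class holds both reactions shown: taken from left to right as drawn, either one is a 1,3-dipolar cycloaddition of a sulfine (a thiocarbonyl oxide) to an alkene.

One swap separates the two drawings: C3 carries a 4-pyridyl ring in the 4-pyridyl member and a formyl group in the formyl member. Left-hand side, for each member: two separate molecules. One is the sulfine, with the methylene carbon C5 double-bonded to S6, and O2 attached to S6; S6 is drawn with a plus charge and O2 with a minus charge. The other is the alkene, where C1, bearing two methyl groups, is double-bonded to C3. Right-hand side, for each member: one uncharged molecule, a five-membered ring running C1, O2, S6, C5, C3. Two bonds form, C5-C3 and O2-C1. Nothing drawn breaks outright; C5-S6 drops to a single bond and C3-C1 drops to a single bond. Note for later: the swapped group sits directly on an atom whose bonds change, on each side of each reaction. On the left, C3 is an alkene carbon; on the right, C3 is the ring carbon between C1 and C5. The attachment runs through the pyridine carbon opposite the nitrogen in the 4-pyridyl member and through the carbonyl carbon in the formyl member.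

Reaction energies are ranked with their signs, the more negative being the lower, and not ranked at 1.0 kcal/mol or less apart; the level B3LYP-D3(BJ)/def2-SVP and the gas phase are common to the four reaction energies; neither kind of energy has structures of its own: structures and harmonic frequencies are those of B3LYP-D3(BJ)/def2-SVP; one definition serves both members: right-hand side less left-hand side, taken between the separate, relaxed molecules of the two sides; the conditions behind a free energy are an ideal gas at 1 atm for each molecule, and 298.15 K; where two molecules become one, the free motion of two is traded for vibration in one, and the entropy so lost puts the reaction energy in free energy above the electronic one.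

The reaction energies in electronic energy are -45.9 kcal/mol (the 4-pyridyl member) and -42.2 kcal/mol (the formyl member); the difference comes to 3.7 kcal/mol, and the lower value belongs to the 4-pyridyl member.

In free energy the reaction energy of the 4-pyridyl member is -27.4 kcal/mol and that of the formyl member -24.2 kcal/mol; the difference comes to 3.2 kcal/mol, and the lower value belongs to the 4-pyridyl member.

The difference, the formyl member's reaction energy less the 4-pyridyl member's, is itself a reaction energy: that of a formal exchange, the formyl member's reaction run forwards and the 4-pyridyl member's run backwards.

Between electronic energy and free energy the shifts in reaction energy are +18.5 kcal/mol for the 4-pyridyl member, +18.0 kcal/mol for the formyl member: the difference goes from +3.7 kcal/mol to +3.2 kcal/mol, a change of 0.5 kcal/mol.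

In this class, where 480 pairs of 376 reactions are counted, one reaction energy shifts by 18.6 kcal/mol and a pair's difference by 0.5 kcal/mol (median sizes); in eight pairs out of ten the difference changes by 1.0 kcal/mol at most; a lower member is named in electronic energy in 374 pairs; in free energy that member stays lower in 337, gives way in none, and the call is too close in 37; this pair was itself counted.

For one more pair from the class, take the difference as it stands in electronic energy and use that value in free energy: eight pairs out of ten stay within 1.0 kcal/mol; in 337 of the 374 ranked pairs the lower member stays the same; single reaction energies are shifted at least twice as much, 18.6 kcal/mol against 0.5 kcal/mol in the median; whether the harmonic treatment is right in itself, these counts do not say.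

Held against that rule, this pair's difference changes by 0.5 kcal/mol, within the rule's 1.0 kcal/mol; and the 4-pyridyl member keeps the lower reaction energy from electronic energy to free energy.

How often such an estimate holds was counted on some computed cases of the class; for further cases it may hold less often.

Oxidised sulfur needs a larger basis than def2-SVP. B3LYP-D3(BJ)/def2-SVP puts the electronic reaction energies too low: on the same geometries ωB97M-V/def2-TZVP gives -38.0 kcal/mol for the 4-pyridyl member and -35.5 kcal/mol for the formyl member.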